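`C[C:7](C)=[C:2]=O.Cl[C:3]#[CH:1]`

Start with what sits on the reacting carbons. C7 carries two methyl groups and is double-bonded to C2, and C2 is the carbonyl carbon of the ketene `CC(C)=C=O`. Across from it, the alkyne `[CH:1]#[C:3]Cl` has chlorine on C3 and a hydrogen on C1. With labels on the reacting atoms, the step reads `C[C:7](C)=[C:2]=O.Cl[C:3]#[CH:1]>>C[C:7]1(C)[C:2](=O)[C:3](Cl)=[CH:1]1`.

As drawn, from left to right, this step is a [2+2] cycloaddition of a ketene with an alkyne to a cyclobutenone.

The drawing tells me which bonds to watch. C7-C1 forms and C2-C3 forms, and that closes a four-membered ring with the two methyl groups on C7, the carbonyl on C2 and the chlorine on C3. C7-C2 drops to a single bond. C3-C1 starts as a triple bond and ends as a double bond.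

Before planning around this step, I want two figures: the height of the barrier and the energy of the whole change. The saddle point and the minima on both sides were optimised at B3LYP-D3(BJ)/def2-SVP, and every other level here is a single-point energy on those structures. How high is the barrier at the level of the geometry? How far does each other level shift it?

Barriers are counted from the separated molecules; unless something else is named they are given in electronic energy, in the gas phase, at B3LYP-D3(BJ)/def2-SVP. For this step the calculation finds a barrier in electronic energy above the separated molecules at B3LYP-D3(BJ)/def2-SVP in the gas phase that comes to 24.1 kcal/mol. Alongside it stands a reaction energy of -52.1 kcal/mol in electronic energy between the separate, relaxed molecules of the two sides at B3LYP-D3(BJ)/def2-SVP in the gas phase.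

What happens if the method stays and only the basis set changes? That single point comes out with a barrier in electronic energy above the separated molecules at B3LYP-D3(BJ)/def2-TZVP//B3LYP-D3(BJ)/def2-SVP in the gas phase that comes to 26.1 kcal/mol. For the whole step it has a reaction energy of -45.8 kcal/mol in electronic energy between the separate, relaxed molecules of the two sides at B3LYP-D3(BJ)/def2-TZVP//B3LYP-D3(BJ)/def2-SVP in the gas phase. Going from B3LYP-D3(BJ)/def2-SVP to B3LYP-D3(BJ)/def2-TZVP//B3LYP-D3(BJ)/def2-SVP, in electronic energy in the gas phase, raises the barrier, counted from the separated molecules, by 2.1 kcal/mol.

Now a different functional, with a different basis set as well. Here I read a barrier in electronic energy above the separated molecules at M06-2X/6-311+G(d,p)//B3LYP-D3(BJ)/def2-SVP in the gas phase that comes to 29.5 kcal/mol. The whole step comes to a reaction energy of -49.7 kcal/mol in electronic energy between the separate, relaxed molecules of the two sides at M06-2X/6-311+G(d,p)//B3LYP-D3(BJ)/def2-SVP in the gas phase. Going from B3LYP-D3(BJ)/def2-SVP to M06-2X/6-311+G(d,p)//B3LYP-D3(BJ)/def2-SVP, in electronic energy in the gas phase, raises the barrier, counted from the separated molecules, by 5.4 kcal/mol.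

One level remains, and it keeps the basis set of the geometry's own level while swapping the functional. What does it give? The saddle point now stands at a barrier in electronic energy above the separated molecules at ωB97X-D/def2-SVP//B3LYP-D3(BJ)/def2-SVP in the gas phase that comes to 29.4 kcal/mol. For the two sides of the step there is a reaction energy of -57.4 kcal/mol in electronic energy between the separate, relaxed molecules of the two sides at ωB97X-D/def2-SVP//B3LYP-D3(BJ)/def2-SVP in the gas phase. Going from B3LYP-D3(BJ)/def2-SVP to ωB97X-D/def2-SVP//B3LYP-D3(BJ)/def2-SVP, in electronic energy in the gas phase, raises the barrier, counted from the separated molecules, by 5.3 kcal/mol.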